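`C[C:7]#[C:8][CH2:3][N@+:4](C)(c1ccc(C#N)cc1)[O-:9]`

The two reactions differ in one group, the substituent on N4: a 4-cyanophenyl group in one member, a benzyl group in the other. In the 4-cyanophenyl member a ring carbon stands directly on N4 and the cyano group sits at the opposite ring position; in the benzyl member a methylene group stands between N4 and the ring. The 4-cyanophenyl member is drawn as `C[C:7]#[C:8][CH2:3][N@+:4](C)(c1ccc(C#N)cc1)[O-:9]>>C[C:7](=[C:8]=[CH2:3])[O:9][N:4](C)c1ccc(C#N)cc1`, and the benzyl member as `C[C:7]#[C:8][CH2:3][N@@+:4](C)(Cc1ccccc1)[O-:9]>>C[C:7](=[C:8]=[CH2:3])[O:9][N:4](C)Cc1ccccc1`. Everything else is common to both: the methyl group on N4, the oxygen O9 on N4 with its formal negative charge, and the alkyne chain attached through C3. In each, C7-O9 forms and C3-N4 breaks, which carries the chain from N4 to O9 and turns it into an allene. N4, the atom bearing the varied group, loses a bond in the step.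

Three questions are open. How high is the barrier in each member? What happens at each of the two bonds at the transition state? Where does each step end?

Unless the sentence names something else, read every energy as electronic energy at ωB97M-V/def2-TZVP on geometries from B3LYP-D3(BJ)/def2-SVP in the gas phase and every barrier as measured from the reactant at its lowest located minimum. In the calculation, from the 4-cyanophenyl member to the benzyl member the barrier in electronic energy above the reactant at its lowest located minimum at ωB97M-V/def2-TZVP//B3LYP-D3(BJ)/def2-SVP in the gas phase goes up by 4.5 kcal/mol, from 19.8 kcal/mol to 24.3 kcal/mol.

The transition states come next. Bond orders are Wiberg bond orders in the IAO basis, at B3LYP-D3(BJ)/def2-SVP. The varied group stands on N4. The bond to ask about next is C3-N4, the one that leaves that atom. How long is it at each transition state, and how far has it changed? For this bond, the two members are about the same in the C3-N4 distance and the share of its change in bond order that C3-N4 has made, all at the transition state.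

C7-O9 is the other drawn bond, the one that joins O9 to the alkyne carbon bearing the methyl group. How long is it, and how far has it come? In the optimised structures, C7-O9 at the transition state of the benzyl member, 2.15 Å, is shorter than that bond at the transition state of the 4-cyanophenyl member, 2.68 Å. By computed bond order, the share of its change in bond order that C7-O9 has made at the transition state of the benzyl member, 25%, is larger than that at the transition state of the 4-cyanophenyl member, 9%. Within each member, which of the two bonds has gone further? C3-N4 is further along than C7-O9 at the transition state of the 4-cyanophenyl member, and at the transition state of the benzyl member, C3-N4 is further along than C7-O9. Along the path, the transition state is early in both members.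

Each step closes on an allene, `C=C=C(C)ON(C)c1ccc(C#N)cc1` from the one member and `C=C=C(C)ON(C)Cc1ccccc1` from the other. As computed, the reaction energy in electronic energy between the reactant and the product, each at its lowest located minimum at ωB97M-V/def2-TZVP//B3LYP-D3(BJ)/def2-SVP in the gas phase for the 4-cyanophenyl member, -18.9 kcal/mol, is lower than that for the benzyl member, -10.8 kcal/mol. Read on the method used for the geometries, the barrier in electronic energy above the reactant at its lowest located minimum at B3LYP-D3(BJ)/def2-SVP in the gas phase for the 4-cyanophenyl member, 11.4 kcal/mol, is lower than that for the benzyl member, 15.9 kcal/mol.

And the C7-O9 distance at the transition state, does it go along with the barrier here?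

In this pair the lower barrier in electronic energy above the reactant at its lowest located minimum at ωB97M-V/def2-TZVP//B3LYP-D3(BJ)/def2-SVP in the gas phase goes with the longer C7-O9 distance at the transition state.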